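How high is the barrier to motion in the ring of this molecule? The answer begins with the drawing: `COc1ccccc1N1CCN([CH2:11][C@@H:7]2[CH2:3][O:1][CH2:4][C:8]([c:5]3cccc[cH:2]3)([c:9]3cccc[cH:10]3)[O:6]2)CC1`. The neural network potential OrbMol v2 gave the energies and geometries. The moving part is the six-membered ring C7-C3-O1-C4-C8-O6, in which the oxygens O1 and O6 face each other across the ring. What happens here is a 1,4-dioxane ring leaving its chair. Each ring oxygen has only ring neighbours, and C3 and C4 are bare methylene carbons, both bonded to O1. C7 carries the methylene carbon C11, which leads to a piperazine ring; the far nitrogen of that ring holds a phenyl ring with a methoxy group on the carbon beside the attachment. C8 stands between C4 and O6 and carries two phenyl rings, joined through C5 and C9. The bonds that can turn beside the ring are C7-C11, C8-C5 and C8-C9. The drawing leaves several matters open. Which substituents point where in the starting chair? Into what shape does the ring go? How far is the ring puckered at each of the three points? Do the phenyl rings on C8 stay still while the ring folds? How do the two minima stand in energy?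

The chair is the one in which C11 on C7 is equatorial, C5 on C8 is axial and C9 on C8 is equatorial. Whether this chair is the lower of the two was not computed. The ring starts as a chair and finishes as a twist-boat. The ring's puckering amplitude reads 0.54 Å at the top, against 0.56 Å in the chair and 0.74 Å in the twist-boat. The group joined through C8-C5 turns as well, and a turn about C8-C9 comes with the motion. The zero is the first minimum, with gas-phase electronic energy. The passage from the chair to the top takes a 12.2 kcal/mol barrier. The path began from one initial conformer. The second minimum sits 5.1 kcal/mol above the first. Other ways out of this chair, and the other chair, were not computed. The twist-boat then faces a return barrier of 7.1 kcal/mol. The potential mimics ωB97M-V/def2-TZVPD.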